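`C[C:11]1=[C:5](O)[C:4](=[O:7])[O:2]C1>>C[C:11]1([C:5](O)=[C:4]=[O:7])C[O:2]1` is the first reaction and `c1cc[cH:8][n:9]c1>>C1=C[CH-][NH:9][C+:8]=C1` is the second reaction. Question for these notes: between the contraction of a hydroxy lactone to an epoxide that carries a ketene and the shift of a ring hydrogen of pyridine from carbon onto nitrogen, how do the two barriers compare in electronic energy, and which is the higher in free energy?

Notes on the first reaction, read straight off the drawing. The reactant is `C[C:11]1=[C:5](O)[C:4](=[O:7])[O:2]C1`. It is a cyclic ester, a lactone, and its ring has five members. Going round the ring: C11, C5, C4, O2 and an unlabelled methylene carbon that links O2 back to C11. C11 bears a methyl group, C5 bears a hydroxyl group, and C4 is the carbonyl carbon, with O7 doubly bonded to it outside the ring. C11 and C5 share the ring's carbon-carbon double bond. The hydroxyl group sits on an alkene carbon next to the ester carbonyl. O2 is the ester oxygen: on one side it holds the acyl carbon C4, on the other the methylene carbon.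

What changes: O2 swaps partners. C11-O2 forms and C4-O2 breaks. O2 keeps its bond to the methylene carbon, and the methylene carbon keeps its bond to C11. The product is `C[C:11]1([C:5](O)=[C:4]=[O:7])C[O:2]1`. O2, the methylene carbon and C11 now make up an epoxide. The new ring has three members, against five at the start. C5-C11 drops to a single bond and C4-C5 rises to a double bond. O7 is drawn doubly bonded to C4 on both sides of the arrow. C4 ends with two cumulated double bonds, one to C5 and one to O7, which is a ketene; C5 still carries the hydroxyl group. C11 ends bonded to the methyl group, O2, the methylene carbon and C5. New at the end: an epoxide and a hydroxy ketene side chain on it. Gone: the lactone and its ring alkene. All six bonds to hydrogen, three in the methyl group, two in the methylene group and one in the hydroxyl group, link the same atoms at the end as at the start. At the saddle point O2, C4, C5 and C11, four of the five named atoms, form a ring; O7 lies outside it.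

Now the second reaction. The reactant is `c1cc[cH:8][n:9]c1`, pyridine. Its ring has six members, five carbons and one nitrogen, and each carbon holds one hydrogen. N9 is the nitrogen and has no hydrogen; C8 is one of the two carbons next to it, and H8 is the hydrogen on C8. C8-H8 breaks and N9-H8 forms: H8 goes from C8 to the neighbouring ring atom. The product is `C1=C[CH-][NH:9][C+:8]=C1`. The ring atoms are connected as they were. N9 now bears the former H8. C8 has no hydrogen and is drawn with a positive formal charge, and the carbon on the other side of N9, which keeps its hydrogen, is drawn with a negative one. The drawing has two carbon-carbon double bonds, one of them starting at C8. New at the end: a nitrogen-hydrogen bond and a pair of formal charges on the two carbons flanking N9. Gone: one carbon-hydrogen bond.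

Side by side, off the drawings. Unlike: the lactone carries methyl and hydroxyl groups and pyridine is unsubstituted; the lactone's product is drawn free of formal charges, pyridine's with two; the lactone's ring is cut open and a three-membered one closes, whereas pyridine's ring is left whole; the atom that changes partners is an oxygen in the lactone and a hydrogen in pyridine. Alike: each starts from one ring compound with a heteroatom in the ring, and each has one bond that forms and one that breaks. Sorting the pair by the atoms at the ends of the changing bonds, one or more of the bonds that form or break in the second reaction end at a hydrogen atom, in the first reaction none does; both start from one molecule and end as one.

The level is ωB97M-V/def2-TZVP on geometries from B3LYP-D3(BJ)/def2-SVP in the gas phase throughout; each barrier is counted from the minimum at the reactant end of the path. A frequency calculation at B3LYP-D3(BJ)/def2-SVP gives the zero-point and thermal terms; the temperature is 298.15 K. For the first reaction, in kcal/mol: 88.0 in electronic energy, 84.8 with zero-point energy, 85.3 as an enthalpy, 84.4 as a free energy (harmonic, 1 atm), 84.5 as a free energy (low modes after Grimme, 1 M). The second reaction's barrier in kcal/mol: electronic energy 87.8; with zero-point energy 83.4; enthalpy 83.7; free energy (harmonic, 1 atm) 82.8; free energy (low modes after Grimme, 1 M) 82.8. Moving the standard state from 1 atm to 1 M leaves both free-energy barriers as they are: in each reaction one species goes in and one saddle point comes out. What is left of the last step once the standard state is set aside, about 0.0 in the first reaction and about 0.0 kcal/mol in the second, is the low modes' treatment after Grimme.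

Setting the ring contraction against the hydrogen shift, in electronic energy the two barriers lie within 1.0 kcal/mol of each other; in free energy (low modes after Grimme, 1 M) the first reaction's is the higher by 1.7 kcal/mol. One hydrogen moves in pyridine, the lactone's hydrogens keep their partners, and the calculation finds that zero-point energy shifts the second reaction's barrier by -4.4 and the first reaction's by -3.2 kcal/mol; 1.2 kcal/mol lies between the two steps, and the lower one is the second reaction's. Counting bonds to hydrogen off the drawings gives six for the lactone and five for pyridine; in the computed spectra the first reaction has six modes above 2,500 cm-1 in the reactant and six at the saddle point; the second has five and four; in both the first count equals the number of bonds to hydrogen atoms; C8-H8, the one bond to hydrogen that breaks in the second reaction, stands beside one such mode that is missing at its saddle point; the first reaction has no bond to hydrogen that breaks and keeps every such mode. For the lactone and for pyridine, where C8-H8 breaks, of the two zero-point steps the modes above 2,500 cm-1 give +0.1 in the first reaction and -4.5 kcal/mol in the second, 4.6 kcal/mol apart, the lower in the second reaction; all other modes together give -3.3 in the first and +0.1 kcal/mol in the second. In my pair of ring contraction and hydrogen shift, as in 79 of 100 pairs of this kind, the reaction with a hydrogen among the atoms whose bonds form or break has the lower zero-point step. The modes above 2,500 cm-1 are the stretches of the bonds to hydrogen; in the second reaction the one such bond that breaks has no stretch of that kind at the saddle point: it has become the motion over the barrier, which carries no zero-point energy: so the second reaction's barrier with zero-point energy falls. Turning to the lactone contraction on its own, -3.2 kcal/mol is the first reaction's zero-point step; the 2,894 reactions from one molecule with no hydrogen among the atoms whose bonds form or break, whose changing bonds close a ring of four, have a median of -1.9, with the first tenth at -3.3 and the last at -0.8 kcal/mol: it lies between the two tenths. And for pyridine's hydrogen shift from carbon to nitrogen, the second reaction's zero-point step, -4.4 kcal/mol, lies between the first and the last tenth of the 624 reactions from one molecule, where a hydrogen goes from carbon to nitrogen: median -3.9, first and last tenth -4.9 and -3.1 kcal/mol.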